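`FC(F)(F)[C:5]([CH:4]=[CH2:6])=[CH2:2].c1cc(C[CH:8]=[O:3])ccn1`

One group separates these two reactions. Each aldehyde carries it on the methylene carbon bonded to the carbonyl carbon C8: a 4-pyridyl group in one member, a dimethylcarbamoyl group in the other. The partner is common to the pair, the diene `[CH2:6]=[CH:4][C:5](=[CH2:2])C(F)(F)F`, with its trifluoromethyl group on C5. The 4-pyridyl reaction as drawn is `FC(F)(F)[C:5]([CH:4]=[CH2:6])=[CH2:2].c1cc(C[CH:8]=[O:3])ccn1>>FC(F)(F)[C:5]1=[CH:4][CH2:6][C@@H:8](Cc2ccncc2)[O:3][CH2:2]1`, and the dimethylcarbamoyl member starts from the aldehyde `CN(C)C(=O)CC=O`.

Reading the drawing, C6-C8 forms and C2-O3 forms, and a ring of six atoms closes. C8-O3 drops to a single bond, as do C6-C4 and C5-C2, while C4-C5 rises to a double bond. The varied group stands on none of these atoms. It sits one carbon away from C8, an atom that receives a new bond.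

What has to be known about a change at that position? Does it touch the barrier? Does it touch the new bonds at the transition state, or the charges on the atoms they join? Does it touch the place where the step ends? Each question needs its own number, and the terms must be fixed ahead of any energy: here the level is ωB97M-V/def2-TZVP//B3LYP-D3(BJ)/def2-SVP in the gas phase, energies are told in electronic energy and a barrier is measured from the separated molecules, save where something else is named. Each member's transition state is the exo one; the endo paths are not compared here.

Start with the barrier itself. In the calculation, going from the dimethylcarbamoyl member to the 4-pyridyl member raises the barrier in electronic energy above the separated molecules at ωB97M-V/def2-TZVP//B3LYP-D3(BJ)/def2-SVP in the gas phase by 1.2 kcal/mol, from 21.5 kcal/mol to 22.7 kcal/mol.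

A barrier alone says nothing about the structure at its top, and that structure needs its own inspection. The varied group stands beside C8, and the bond to ask about next is C6-C8, then C2-O3, which closes on the oxygen of the same carbonyl. Here the measures have to be defined: the charges are IAO charges and the bond orders are of Wiberg's kind, in the IAO basis, at B3LYP-D3(BJ)/def2-SVP. Setting the two saddle points side by side, the two members are about the same in the mean share of their change in bond order that the two forming bonds have made, the charge on C6, the charge on C2, the charge on C8, the charge on O3 and the synchronicity, all at the transition state.

Where on the path does each saddle point stand? In the calculation, the transition state is central in both members.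

What about the far end of the step, with the ring closed? For the two products, the reaction energy in electronic energy between the separate, relaxed molecules of the two sides at ωB97M-V/def2-TZVP//B3LYP-D3(BJ)/def2-SVP in the gas phase for the dimethylcarbamoyl member, -31.7 kcal/mol, and that for the 4-pyridyl member, -31.5 kcal/mol, are about the same.

One question remains for a sceptic: does the ordering of the barriers hang on the choice of method? The geometry's own functional offers a second reading, and with it the barrier in electronic energy above the separated molecules at B3LYP-D3(BJ)/def2-SVP in the gas phase for the 4-pyridyl member, 17.1 kcal/mol, is higher than that for the dimethylcarbamoyl member, 15.3 kcal/mol.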